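What changes in this step, and how firm is its barrier from one kind of calculation to another?

Let us start with the groups on the reacting atoms, which you can read straight off the reaction as drawn: `C[B:2](C)[CH2:5][C:1](C1CC1)=[O:7]>>C[B:2](C)[O:7][C:1](C1CC1)=[CH2:5]`. As drawn, from left to right, this step is a 1,3-shift of boron from carbon to oxygen in an alpha-boryl ketone.

In the reactant, B2 bears two methyl groups, and its third bond goes to C5. That carbon is a methylene group: it carries two hydrogens, and beside its bond to boron it has a single bond to C1. C1 is the carbonyl carbon, doubly bonded to O7, and its remaining bond goes to a cyclopropyl group. The cyclopropyl group is a three-membered carbon ring, and none of its bonds is among those that change. O7 is bonded to C1 alone. Neither structure carries a formal charge. Read along the chain of reacting atoms and you meet B2, C5, C1 and O7 in that order, with boron at one end and oxygen at the other.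

Now for the changes. One bond forms: B2-O7. One bond breaks: B2-C5. Within the chain, C5-C1 rises to a double bond and C1-O7 drops to a single bond. The two methyl groups stay on boron, and the cyclopropyl group stays on C1.

The product is new in its boron-oxygen bond and its carbon-carbon double bond: boron now bears O7 beside its two methyl groups, and C5 is a terminal methylene end.

Gas phase, electronic energies, barriers from the reactant at its lowest located minimum; the geometries come from B3LYP-D3(BJ)/def2-SVP. Between B3LYP/def2-SVP and B3LYP-D3(BJ)/def2-SVP this step's barrier moves by +0.4 kcal/mol: from 10.7 kcal/mol to 11.1 kcal/mol. Eight of ten of the 50 steps of its class computed alike show a move between 0.0 kcal/mol and +1.4 kcal/mol, with a median of +0.7 kcal/mol: this step lies inside that span. What to allow for on a next step of this class computed alike: 0.7 kcal/mol around the barrier at B3LYP/def2-SVP with the class's median added, as in eight of ten or more of these steps. For this step too the sum came within the allowance: 11.4 kcal/mol, 0.3 kcal/mol from its barrier at B3LYP-D3(BJ)/def2-SVP; taken as it is, the barrier at B3LYP/def2-SVP misses that at B3LYP-D3(BJ)/def2-SVP by 0.4 kcal/mol; this step is one of the 50 steps counted.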